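The methyl member: `C[C@H]1C[C@:4]2(C)[N:9]=[CH:5][C@H:6]1[N:8]=[N:3]2>>C[C@H]1C[C:4](C)=[N:9][CH:5]=[CH:6]1.[N:8]#[N:3]`. The methoxycarbonyloxy member: `COC(=O)O[C@@H]1C[C@@:4]2(C)[N:9]=[CH:5][C@@H:6]1[N:8]=[N:3]2>>COC(=O)O[C@@H]1C[C:4](C)=[N:9][CH:5]=[CH:6]1.[N:8]#[N:3]`.

Each of the two reactions drawn here, read from left to right, is a retro-Diels-Alder loss of dinitrogen from the bridged adduct of an azine and an alkene or allene.

The core stays the same in both members: a bicycle with bridgeheads C4 and C6, tied by three bridges of two atoms each. One bridge is N3 and N8, doubly bonded to each other, with N3 on C4 and N8 on C6. Another is N9 and C5, also doubly bonded, with N9 on C4 and C5 on C6. The third is two saturated, unlabelled carbons: a methylene on C4 and a methine on C6. C4 carries a methyl group of its own in both members.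

Two bonds break, C4-N3 and N8-C6, and no new bond forms between separate atoms. N3-N8 ends up as a triple bond, C4-N9 rises to a double bond, C5-N9 drops to a single bond, and C6-C5 rises to a double bond.

The one changed group sits on the methine carbon: a methyl group in the methyl member, a methoxycarbonyloxy group bound through its oxygen in the methoxycarbonyloxy member. That carbon is bonded directly to C6, so the group stands next to an atom that loses a bond, and on no reacting atom itself.

The products are dinitrogen and a six-membered ring made of N9, C4, C5, C6 and the two saturated carbons, with the changed group still on its carbon.

Every barrier below is computed at B3LYP-D3(BJ)/def2-SVP in the gas phase; both kinds of energy rest on the geometries computed at B3LYP-D3(BJ)/def2-SVP, and the harmonic frequencies are computed there too; either member's barrier starts from the reactant at its lowest located minimum; a gap is called only where it is larger than 1.0 kcal/mol; a zero-point-corrected energy holds the electronic energy and the zero-point energy of the harmonic vibrations.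

The barriers in electronic energy are 7.5 kcal/mol for the methyl member and 6.2 kcal/mol for the methoxycarbonyloxy member; the gap is 1.3 kcal/mol, and the lower barrier is the methoxycarbonyloxy member's.

In the zero-point-corrected energy the calculation gives 5.6 kcal/mol for the methyl member and 4.4 kcal/mol for the methoxycarbonyloxy member; the methoxycarbonyloxy member's is the lower by 1.2 kcal/mol.

The barriers move by -1.9 kcal/mol for the methyl member and by -1.8 kcal/mol for the methoxycarbonyloxy member between electronic energy and the zero-point-corrected energy: the gap (the methoxycarbonyloxy member's barrier less the methyl member's) goes from -1.3 kcal/mol to -1.2 kcal/mol and so moves by 0.1 kcal/mol.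

Taking the counted pairs of the class together, 416 pairs of 385 reactions, a gap moves by 0.1 kcal/mol in the median where a barrier moves by 1.9 kcal/mol (sizes alone), and by 0.1 kcal/mol or less in eight pairs of ten; where the gap is called in electronic energy, in 71 pairs, the order holds in the zero-point-corrected energy in 59, turns in none and is too close to call in 12; the class's count takes in this pair too.

As for a further pair of this class, the gap in electronic energy stands for the gap in the zero-point-corrected energy, give or take 0.1 kcal/mol in eight cases of ten; the barriers themselves move at least twice as far: 1.9 kcal/mol in the median against 0.1 kcal/mol; these numbers leave aside how near the harmonic treatment comes to the truth.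

The gap of this pair moves by 0.1 kcal/mol, which lies within the 0.1 kcal/mol that covers eight cases of ten; and the order stands: the lower barrier is the methoxycarbonyloxy member's in electronic energy and in the zero-point-corrected energy.

How often such an estimate holds was counted on some computed cases of the class; for further cases it may hold less often.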